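Which bonds are lost, and which molecules stand on the product side, in the step `CC(C)C[n:9]1[n:5][n:3][c:6](C(F)(F)F)[n:2]1>>CC(C)C[N-:9][N+:2]#[C:6]C(F)(F)F.[N:5]#[N:3]`? A trifluoromethyl group sits on C6 and an isobutyl group sits on N9, joined through its methylene carbon, while N2, N3 and N5 carry no substituent. As drawn, from left to right, this step is a loss of dinitrogen from a 2-substituted tetrazole to a nitrile imine. The reactant `CC(C)C[n:9]1[n:5][n:3][c:6](C(F)(F)F)[n:2]1` is a tetrazole, a five-membered ring of four nitrogens and one carbon. Within that ring, N9 is bonded to N5 and N2, N5 to N3, and C6 to N3 and N2. Two bonds break: C6-N3 and N9-N5. One product is dinitrogen `[N:5]#[N:3]`, made up of N5 and N3, with N5-N3 drawn as a triple bond. The other product is the nitrile imine `CC(C)C[N-:9][N+:2]#[C:6]C(F)(F)F`, an open chain of N9, N2 and C6, with C6-N2 drawn as a triple bond. No pair of atoms that is apart in the reactant is bonded on the product side. In the chain, C6 has two neighbours, N2 and the carbon of the trifluoromethyl group, and N9 has two, N2 and the methylene carbon. N2 bears a formal positive charge and N9 a formal negative charge, whereas the reactant is drawn with no formal charges. Both levels are run on one set of geometries, from B3LYP-D3(BJ)/def2-SVP; by reaction energy is meant the difference between the separate, relaxed molecules of the two sides; electronic energies in the gas phase are used throughout. This step's reaction energy reads 26.2 kcal/mol at B3LYP-D3(BJ)/def2-SVP and 19.4 kcal/mol at B3LYP-D3(BJ)/def2-TZVP: the reaction energy shifts by -6.8 kcal/mol. Among the 274 steps counted for this class, shifts run from -7.6 kcal/mol to -6.4 kcal/mol in eight cases of ten, with a median of -7.1 kcal/mol; this step, one of those counted, lies inside that span. For a further step in this class, the reaction energy at B3LYP-D3(BJ)/def2-TZVP is estimated as the one at B3LYP-D3(BJ)/def2-SVP less 7.1 kcal/mol; the margin is 0.7 kcal/mol, as far as that span reaches from the median; it is the shift's spread that the margin measures: how near either level comes to the true value is another matter. On this step: 26.2 kcal/mol less 7.1 kcal/mol gives 19.1 kcal/mol, against 19.4 kcal/mol at B3LYP-D3(BJ)/def2-TZVP, a gap of 0.3 kcal/mol, inside the margin.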